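Take the reaction as drawn, `COC[CH2:9][OH:7].FC[CH:3]=[O:2]>>COC[CH:9]=[O:7].FC[CH2:3][OH:2]`: H9-C3 and H7-O2 form, while H9-C9 and O7-H7 break. What must a sceptic read off the structures before trusting any number? C9 carries H9 and O7 carries H7 on the left. Both hydrogens leave these atoms and arrive on C3 and O2. C9-O7 rises to a double bond, and C3-O2 drops to a single bond. The methoxy group and the fluorine atom lie outside these bond changes.

As drawn, from left to right, this step is an uncatalysed transfer of two hydrogens from an alcohol to a carbonyl group.

The saddle point and the minima on both sides were optimised at B3LYP-D3(BJ)/def2-SVP in gas phase, and every other level here is a single point on those geometries. How high is the barrier, and how much of that number depends on the level that is asked? Before any energy, the terms must be clear: here the level is B3LYP-D3(BJ)/def2-SVP in the gas phase, energies are told in electronic energy and a barrier is measured from the separated molecules, save where something else is named.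

The shifts have to be known before the barriers. What does the dispersion term contribute? At B3LYP-D3(BJ)/def2-SVP, in electronic energy, the D3(BJ) dispersion term lowers the barrier, counted from the separated molecules, by 4.9 kcal/mol.

What happens at a level with another functional? Two basis sets with one functional come next, and each needs its own answer. From B3LYP-D3(BJ)/def2-SVP to M06-2X/6-31G(d)//B3LYP-D3(BJ)/def2-SVP the barrier, counted from the separated molecules, rises by 6.9 kcal/mol; both barriers are in electronic energy in the gas phase. The partner of that level has a shift of its own: from B3LYP-D3(BJ)/def2-SVP to M06-2X/6-311+G(d,p)//B3LYP-D3(BJ)/def2-SVP the barrier, counted from the separated molecules, rises by 9.1 kcal/mol; both barriers are in electronic energy in the gas phase.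

Two further levels remain, and a sceptic checks both. From B3LYP-D3(BJ)/def2-SVP to ωB97X-D/6-311+G(d,p)//B3LYP-D3(BJ)/def2-SVP the barrier, counted from the separated molecules, rises by 9.1 kcal/mol; both barriers are in electronic energy in the gas phase. The final check is this: from B3LYP-D3(BJ)/def2-SVP to ωB97M-V/def2-TZVP//B3LYP-D3(BJ)/def2-SVP the barrier, counted from the separated molecules, rises by 9.8 kcal/mol; both barriers are in electronic energy in the gas phase.

A shift leaves open where each barrier itself stands, and those values are still to be named in the same sequence. The starting value is a 20.3 kcal/mol barrier in electronic energy above the separated molecules at B3LYP-D3(BJ)/def2-SVP in the gas phase. Next comes a 25.2 kcal/mol barrier in electronic energy above the separated molecules at B3LYP/def2-SVP//B3LYP-D3(BJ)/def2-SVP in the gas phase. The two levels that share a functional bring a 27.2 kcal/mol barrier in electronic energy above the separated molecules at M06-2X/6-31G(d)//B3LYP-D3(BJ)/def2-SVP in the gas phase and then a 29.4 kcal/mol barrier in electronic energy above the separated molecules at M06-2X/6-311+G(d,p)//B3LYP-D3(BJ)/def2-SVP in the gas phase. After them stands a 29.4 kcal/mol barrier in electronic energy above the separated molecules at ωB97X-D/6-311+G(d,p)//B3LYP-D3(BJ)/def2-SVP in the gas phase. The sequence closes with a 30.1 kcal/mol barrier in electronic energy above the separated molecules at ωB97M-V/def2-TZVP//B3LYP-D3(BJ)/def2-SVP in the gas phase.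

One question is left: what separates the two sides? As drawn, each side holds one hydroxyl group and one carbon-oxygen double bond. The count opens with a -0.4 kcal/mol reaction energy in electronic energy between the separate, relaxed molecules of the two sides at B3LYP-D3(BJ)/def2-SVP in the gas phase, and next comes a -0.1 kcal/mol reaction energy in electronic energy between the separate, relaxed molecules of the two sides at B3LYP/def2-SVP//B3LYP-D3(BJ)/def2-SVP in the gas phase. The two levels that share a functional bring a 0.0 kcal/mol reaction energy in electronic energy between the separate, relaxed molecules of the two sides at M06-2X/6-31G(d)//B3LYP-D3(BJ)/def2-SVP in the gas phase and then a -0.1 kcal/mol reaction energy in electronic energy between the separate, relaxed molecules of the two sides at M06-2X/6-311+G(d,p)//B3LYP-D3(BJ)/def2-SVP in the gas phase. The remaining two bring a 0.0 kcal/mol reaction energy in electronic energy between the separate, relaxed molecules of the two sides at ωB97X-D/6-311+G(d,p)//B3LYP-D3(BJ)/def2-SVP in the gas phase and a -0.1 kcal/mol reaction energy in electronic energy between the separate, relaxed molecules of the two sides at ωB97M-V/def2-TZVP//B3LYP-D3(BJ)/def2-SVP in the gas phase.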